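Look at what sits on the reacting atoms in `CC(=O)/[CH:3]=[N+:6](/C)[O-:8].C[C:5]#[C:7]c1ccco1>>CC(=O)[C@@H:3]1[N:6](C)[O:8][C:7](c2ccco2)=[C:5]1C`. C3 carries an acetyl group and a hydrogen. Its neighbour N6 carries a methyl group and the oxygen O8, with a formal plus charge on N6 and a formal minus charge on O8. On the alkyne, C5 carries a methyl group and C7 carries a furan ring. Two bonds form, C3-C5 and O8-C7. C3-N6 drops to a single bond, and C5-C7 drops to a double bond. The product holds a five-membered ring with one carbon-carbon double bond in it.

As drawn, from left to right, this step is a 1,3-dipolar cycloaddition of a nitrone to an alkyne.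

The forecaster reasoned that the acetyl group should lower the nitrone's accepting orbital. It reasoned that this should help the nitrone interact with an alkyne made electron-rich by the furan ring. Bending the straight alkyne into the ring should cost energy against that. The forecaster judged that the new ring double bond should add to that cost. The forecaster reasoned that two new sigma bonds should more than repay the triple bond and the nitrone's pi system. It reasoned that the ring double bond and the weak oxygen-nitrogen bond kept in the product should hold the gain back. It expected the lost conjugation of the acetyl group and the furan ring to cost some energy too, but it was mistaken about the furan ring, which stays conjugated with the C5-C7 double bond in the product.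

How high is the climb? Unless something else is named, barriers are counted from the separated molecules and given in electronic energy, in the gas phase, at ωB97M-V/def2-TZVP//B3LYP-D3(BJ)/def2-SVP. The calculation arrives at a barrier that comes to 12.8 kcal/mol in electronic energy above the separated molecules at ωB97M-V/def2-TZVP//B3LYP-D3(BJ)/def2-SVP in the gas phase. The blind forecast of 15.0 kcal/mol for the barrier in electronic energy above the separated molecules at ωB97M-V/def2-TZVP//B3LYP-D3(BJ)/def2-SVP in the gas phase came out 2.2 kcal/mol too high.

Zero-point energy enters first and gives a barrier that comes to 13.7 kcal/mol in electronic energy with zero-point energy above the separated molecules at ωB97M-V/def2-TZVP//B3LYP-D3(BJ)/def2-SVP in the gas phase. Enthalpy comes next, with a barrier that comes to 13.2 kcal/mol in enthalpy above the separated molecules at ωB97M-V/def2-TZVP//B3LYP-D3(BJ)/def2-SVP in the gas phase. Free energy then gives a barrier that comes to 28.2 kcal/mol in free energy (harmonic, 1 atm) above the separated molecules at ωB97M-V/def2-TZVP//B3LYP-D3(BJ)/def2-SVP in the gas phase. The low modes after Grimme give a barrier that comes to 28.3 kcal/mol in free energy (low modes after Grimme, 1 atm) above the separated molecules at ωB97M-V/def2-TZVP//B3LYP-D3(BJ)/def2-SVP in the gas phase.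

A standard state is the reference concentration at which every dissolved molecule is taken to stand, and a free energy depends on which one is chosen. With the molar standard state, the harmonic treatment has a barrier that comes to 26.3 kcal/mol in free energy (harmonic, 1 M) above the separated molecules at ωB97M-V/def2-TZVP//B3LYP-D3(BJ)/def2-SVP in the gas phase. The low modes after Grimme then give a barrier that comes to 26.4 kcal/mol in free energy (low modes after Grimme, 1 M) above the separated molecules at ωB97M-V/def2-TZVP//B3LYP-D3(BJ)/def2-SVP in the gas phase.

Now the same geometries, with the energy taken at other levels. Keeping the structures of the saddle point and of the minima on both sides as B3LYP-D3(BJ)/def2-SVP gave them, the barrier in electronic energy above the separated molecules in the gas phase is 8.8 kcal/mol at B3LYP-D3(BJ)/def2-SVP, 8.1 kcal/mol at B3LYP-D3(BJ)/6-31G(d), 7.5 kcal/mol at PBE0-D3(BJ)/def2-SVP, 11.5 kcal/mol at PBE0-D3(BJ)/def2-TZVP and 12.8 kcal/mol at ωB97M-V/def2-TZVP. Set against the level that made the geometries, going from B3LYP-D3(BJ)/def2-SVP to B3LYP-D3(BJ)/6-31G(d)//B3LYP-D3(BJ)/def2-SVP, in electronic energy in the gas phase, moves the barrier, counted from the separated molecules, by 0.7 kcal/mol: the two values count as about the same. On the same footing, going from B3LYP-D3(BJ)/def2-SVP to PBE0-D3(BJ)/def2-SVP//B3LYP-D3(BJ)/def2-SVP, in electronic energy in the gas phase, lowers the barrier, counted from the separated molecules, by 1.3 kcal/mol. Finally, going from B3LYP-D3(BJ)/def2-SVP to PBE0-D3(BJ)/def2-TZVP//B3LYP-D3(BJ)/def2-SVP, in electronic energy in the gas phase, raises the barrier, counted from the separated molecules, by 2.7 kcal/mol.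

Where does the step lead? The path ends with a reaction energy that comes to -40.5 kcal/mol in electronic energy between the minima at the two ends of the path at ωB97M-V/def2-TZVP//B3LYP-D3(BJ)/def2-SVP in the gas phase. The same path shows a reaction energy that comes to -33.2 kcal/mol in electronic energy between the minima at the two ends of the path at B3LYP-D3(BJ)/def2-SVP in the gas phase. The step also has a reaction energy that comes to -49.7 kcal/mol in electronic energy between the separate, relaxed molecules of the two sides at ωB97M-V/def2-TZVP//B3LYP-D3(BJ)/def2-SVP in the gas phase. The blind forecast of -30.0 kcal/mol for the reaction energy in electronic energy between the separate, relaxed molecules of the two sides at ωB97M-V/def2-TZVP//B3LYP-D3(BJ)/def2-SVP in the gas phase came out 19.7 kcal/mol too high.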